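`CO/[CH:8]=[CH:2]\[O:7][CH2:4][C:6]#[CH:1]>>CO[C@H:8]([CH:1]=[C:6]=[CH2:4])[CH:2]=[O:7]`

`c1ccc(/[CH:8]=[CH:2]\[O:7][CH2:4][C:6]#[CH:1])cc1>>c1ccc([C@@H:8]([CH:1]=[C:6]=[CH2:4])[CH:2]=[O:7])cc1`

Read from left to right, both reactions drawn here are of one class: each is a propargyl Claisen-type [3,3]-sigmatropic rearrangement to an allene.

The single change between the two structures is the group on C8: a methoxy group in the methoxy member, a phenyl group in the phenyl member. Everything else in the two reactants is identical. C8 is double-bonded to C2, C2 carries O7, and O7 is joined to C4, the methylene carbon of a propargyl unit that runs on through C6 to the alkyne carbon C1, which bears a hydrogen. Each reactant is an ether with a vinyl arm and a propargyl arm on O7. In both reactions, C8-C1 forms and O7-C4 breaks. C2-O7 rises to a double bond, C8-C2 drops to a single bond, C4-C6 rises to a double bond, and C6-C1 drops from a triple to a double bond. The reacting atoms form a ring of six atoms at the transition state. The changed group sits directly on one of them, C8, an atom that gains a bond. Each product is an aldehyde, with C2 as its carbonyl carbon and O7 as its oxygen. C8 is now a stereocentre bearing a hydrogen, the changed group, C2 and C1, and C1, C6 and C4 make up an allene with a methylene end at C4.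

For either member a barrier is the height above the reactant at its lowest located minimum; the numbers compared are barriers at B3LYP-D3(BJ)/def2-SVP in the gas phase; a gap is called only where it is larger than 1.0 kcal/mol; both kinds of energy are asked on one set of geometries, optimised at B3LYP-D3(BJ)/def2-SVP, with the harmonic frequencies from there; for the free energies every molecule counts as an ideal gas at 1 atm and 298.15 K.

In electronic energy, the methoxy member has a barrier of 25.2 kcal/mol and the phenyl member one of 27.5 kcal/mol: the methoxy member has the lower one, by 2.3 kcal/mol.

The barriers in free energy are 24.5 kcal/mol for the methoxy member and 27.8 kcal/mol for the phenyl member, a gap of 3.3 kcal/mol with the methoxy member as the lower.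

Going from electronic energy to free energy, the barrier of the methoxy member moves by -0.7 kcal/mol, that of the phenyl member by +0.3 kcal/mol; the phenyl member's barrier less the methoxy member's makes a gap of +2.3 kcal/mol before the change and of +3.3 kcal/mol after, a move of 1.0 kcal/mol.

For the 79 pairs counted in this class, which 54 reactions make up, the median size of a barrier's move is 1.0 kcal/mol, that of a gap's move 0.5 kcal/mol; 1.0 kcal/mol or less holds for eight of ten gaps; the order that is called in electronic energy, in 64 pairs, stands in free energy in 62, is turned round in none and is too close to call in 2; the count holds this pair too.

For a further pair of this class, take the gap in electronic energy as the estimate of the gap in free energy, usually to within 1.0 kcal/mol; a single barrier is another matter: its median move, 1.0 kcal/mol, is at least twice the gap's, 0.5 kcal/mol; none of these numbers says how accurate the harmonic treatment is.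

The gap of this pair moves by 1.0 kcal/mol, which lies within the 1.0 kcal/mol of eight in ten; the methoxy member has the lower barrier in electronic energy and in free energy alike: the order holds.

How often such an estimate holds was counted on some computed cases of the class; for further cases it may hold less often.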